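`C[N-:2][N+:8]#[C:1]c1ccc(C#N)cc1.CS(=O)(=O)[C:3]#[N:7]`

C1-N7 and N2-C3 are the two bonds to make in `C[N-:2][N+:8]#[C:1]c1ccc(C#N)cc1.CS(=O)(=O)[C:3]#[N:7]>>CS(=O)(=O)[c:3]1[n:2](C)[n:8][c:1](-c2ccc(C#N)cc2)[n:7]1`. The step drawn here, read from left to right, is a 1,3-dipolar cycloaddition of a nitrile imine to a cyano group. The left-hand molecule is the nitrile imine, and its reacting chain runs over three atoms: C1, N8 and N2. A triple bond ties C1 to N8, and C1 bears a benzene ring with a second cyano group at the para position. N8 carries a formal plus charge and N2 a formal minus charge, and N2 also bears a methyl group. The right-hand molecule is methanesulfonyl cyanide. Its cyano group is the reacting one, with a triple bond from C3 to N7, and C3 is attached to the sulfur of a methylsulfonyl group. The right side of the arrow shows one neutral molecule, built on a five-membered triazole ring of three nitrogens and two carbons. Reading round that ring gives N2, N8, C1, N7, C3 and back to N2. The new bond C1-N7 joins the aryl-bearing carbon of the nitrile imine to the nitrogen of the cyano group. The new bond N2-C3 joins the methyl-bearing nitrogen to the sulfonyl-bearing carbon. No bond between labelled atoms is lost. C1-N8 is a triple bond on the left and a ring bond on the right, and N7-C3 is drawn the same way. Neither formal charge appears in the product. A reaction energy is the difference between the separate, relaxed molecules of the two sides; the comparison is of electronic energies in the gas phase; one set of geometries, optimised at B3LYP-D3(BJ)/def2-SVP, serves both levels. At B3LYP-D3(BJ)/def2-SVP this step's reaction energy is -99.5 kcal/mol; at B3LYP-D3(BJ)/def2-TZVP it is -89.1 kcal/mol: a shift of +10.4 kcal/mol. Over 76 counted steps of this class, the shift has a median of +9.0 kcal/mol, eight of ten from +8.0 kcal/mol to +10.5 kcal/mol; not among those counted, this step lies inside that span. As to a further step of the class, the estimate of the reaction energy at B3LYP-D3(BJ)/def2-TZVP is the value at B3LYP-D3(BJ)/def2-SVP plus 9.0 kcal/mol, usually to within 1.5 kcal/mol, that span's farthest reach from its median; the margin tells how well the one level can stand in for the other in this class, not how accurate either is. On this step: -99.5 kcal/mol plus 9.0 kcal/mol gives -90.5 kcal/mol; the value computed at B3LYP-D3(BJ)/def2-TZVP is -89.1 kcal/mol, a gap of 1.4 kcal/mol, inside the margin; if the 9.0 kcal/mol is left out, the gap comes to 10.4 kcal/mol.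

How often such an estimate holds was counted on some computed cases of the class; for further cases it may hold less often.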